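`N[CH:2]=O.N/[CH:4]=[CH:5]\O`

Start with the ring of four reacting atoms at the saddle point of this step, C2, H2, C4 and C5, and read those atoms off the reaction as drawn: `N[CH:2]=O.N/[CH:4]=[CH:5]\O>>N[C:2](=O)[C@@H:5](O)[CH2:4]N`. This step is classed by the bonds that change in it: a carbon-carbon bond forms, a carbon-hydrogen bond forms, a carbon-hydrogen bond breaks and a carbon-carbon double bond becomes a single bond; the other members are steps that start from two molecules, taken from a public data set and computed anew, that share this pattern. The sorting looks at the changing bonds and at which of them share an atom, at nothing beyond in the molecules; the members hold up to 10 non-hydrogen atoms. Now take the two molecules one at a time. What is the first one? It is formamide, and its carbon, C2, carries the doubly bonded oxygen, an amino group and the hydrogen H2. What is the second? It is an alkene whose two carbons, C4 and C5, are joined by a double bond; C4 carries an amino group and one hydrogen, and C5 carries a hydroxy group and one hydrogen. Which bonds change between these named atoms? At the formamide carbon, C2-H2 breaks. The former H2 is bonded to C4 in the product, and H2-C4 is a new bond. The formamide carbon finds its partner in the other alkene carbon: C2-C5 forms and joins the two molecules. Between the alkene carbons, C5-C4 drops to a single bond. And what do you have at the end? You have one chain of three carbons, an amide at C2. C5 is now a stereocentre, drawn with one definite configuration, and C4 is a methylene carbon bearing the amino group. The two barriers told here count from the separated molecules; in this class two molecules meet at the saddle point; all at B3LYP-D3(BJ)/def2-SVP, geometries and harmonic frequencies too, as ideal gases at 298.15 K and 1 atm each. A free energy of activation holds more than the electronic barrier: the changes in zero-point energy and thermal enthalpy, and the entropy change times minus the temperature. This step's barrier: 46.9 kcal/mol in electronic energy, 59.6 kcal/mol in free energy; the correction is +12.7 kcal/mol. At the saddle point the two partners travel and tumble as one body; the free motion that is lost shows in the entropy term, +14.0 kcal/mol by itself. +12.5 kcal/mol is the median correction over 72 of the class's steps, and +10.0 kcal/mol to +14.5 kcal/mol holds four in five of them; the step told here lies inside that range. With 12.5 kcal/mol added, the electronic barrier met the barrier in free energy within 2.5 kcal/mol in at least four of five counted steps; the same serves for a further step of the class. For this step the sum is 59.4 kcal/mol, the computed barrier 59.6 kcal/mol: a gap of 0.2 kcal/mol, inside the margin.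

How often such an estimate holds was counted on some computed cases of the class; for further cases it may hold less often.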